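The question: for `C[CH3:7].N=[C:4]=[N+:5]=[CH-:1]>>[H]/N=[CH:4]\[N:5]=[CH:1]/[CH2:7]C`, what is the barrier at each of two levels of theory on one set of geometries, and what does the class of this step allow for a next step?

In ethane, `C[CH3:7]`, C7 carries a methyl group and three hydrogens, one of them H7. In `[CH-:1]=[N+:5]=[C:4]=N`, a chain of four heavy atoms, the terminal carbon C1 bears one hydrogen and a formal negative charge and is double-bonded to N5, which bears a formal positive charge. C4 stands between N5 and a terminal nitrogen with one hydrogen, with a double bond to each. What changes in this step is this: a carbon-carbon bond forms, a carbon-hydrogen bond forms, a carbon-hydrogen bond breaks and a carbon-nitrogen double bond becomes a single bond; the class of this step holds steps that start from two molecules, taken from a public data set and computed anew, that share one pattern of such changes with it. For the class it counts which bonds change and which of them share an atom, nothing else in the molecules; no member has more than 10 non-hydrogen atoms.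

The two atoms that take up the pieces of ethane, C1 and C4, are both bonded to N5. C7-H7 breaks; C7-C1 forms at one end of N5 and C4-H7 forms at the other, all in the same step. C4-N5 drops to a single bond. The product, `[H]/N=[CH:4]\[N:5]=[CH:1]/[CH2:7]C`, is an open chain of six heavy atoms with no formal charges: C1 now bears an ethyl group, with C7 as its methylene carbon, and C4 now bears the former H7.

On geometries from B3LYP-D3(BJ)/def2-SVP throughout: electronic energies in the gas phase, with barriers from the separated molecules. -4.1 kcal/mol: by so much this step's barrier moves from B3LYP/def2-SVP, 30.9 kcal/mol, to B3LYP-D3(BJ)/def2-SVP, 26.8 kcal/mol. Over 78 steps of the class, computed alike, that change has a median of -5.6 kcal/mol; its middle eight tenths run from -7.5 kcal/mol to -4.2 kcal/mol: this step lies over the upper end of that span. What carries over to a next step computed alike is the barrier at B3LYP/def2-SVP plus the class's median, with an allowance of 1.9 kcal/mol, as an estimate of the barrier at B3LYP-D3(BJ)/def2-SVP: eight of ten or more of the counted steps lay inside. Taken as it is, this step's barrier at B3LYP/def2-SVP misses the one at B3LYP-D3(BJ)/def2-SVP by 4.1 kcal/mol; the sum with the median, 25.3 kcal/mol, is 1.5 kcal/mol off, within the allowance; the allowance is the longer of the span's two sides from the median, so a step beyond the end nearer the median can still lie within the allowance. This step belongs to the 78 steps counted.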